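`[H]/N=[CH:8]\[NH:6][C:9](O)=[C:2](C)C`

Two methyl groups sit on C2 and a hydroxyl group sits on its neighbour C9 in the step `[H]/N=[CH:8]\[NH:6][C:9](O)=[C:2](C)C>>[H]/N=[CH:8]\[C:2](C)(C)/[C:9](O)=[N:6]/[H]`. The steps of its class are taken from two public data sets and computed anew: those in which the same pattern of bonds between the same elements forms, breaks and changes in order. A single open-chain molecule rearranges here, and neither side of the arrow contains a ring. In the reactant, C2 and C9 are joined by a carbon-carbon double bond. C2 carries no hydrogen: its neighbours are C9 and the two methyl carbons. C9 carries the hydroxyl group and N6 besides C2. N6 bears one hydrogen and links C9 to C8. C8 bears one hydrogen and a double bond to a terminal nitrogen, which has a hydrogen of its own. That terminal double bond is drawn on both sides of the arrow, and the methyl groups and the hydroxyl group remain on their carbons. No hydrogen changes its atom in this step. N6, C9 and C2 make up a three-atom unit with C9 in the middle, and C8 is attached to the N6 end of that unit. The step carries C8 to the opposite end. C2-C8 forms as a new bond, and N6-C8 breaks. Within the unit, N6-C9 rises to a double bond and C9-C2 drops to a single bond. At the saddle point, the reacting atoms C2, C8, N6 and C9 form a ring of four atoms. New in the product is the carbon-carbon bond C2-C8: C2 is now a quaternary carbon bearing two methyl groups, C8 and C9, while C9 bears the hydroxyl group and a double bond to N6, and N6 keeps its hydrogen. Electronic energies in the gas phase, barriers from the minimum at the reactant end of the path; both levels on geometries from B3LYP-D3(BJ)/def2-SVP. Between B3LYP/def2-SVP and B3LYP-D3(BJ)/def2-SVP this step's barrier moves by -0.8 kcal/mol: from 56.0 kcal/mol to 55.2 kcal/mol. Over 196 steps of the class, computed alike, that change has a median of -0.1 kcal/mol; its middle eight tenths run from -1.3 kcal/mol to +0.7 kcal/mol: this step lies inside that span. Between B3LYP/def2-SVP and B3LYP-D3(BJ)/def2-SVP the class's median move is small, -0.1 kcal/mol: on a next step of this class computed alike it is the allowance that counts: 1.2 kcal/mol around the barrier at B3LYP/def2-SVP with the median added, as in eight of ten or more of these steps. This step's own sum, 55.9 kcal/mol, misses its barrier at B3LYP-D3(BJ)/def2-SVP by 0.7 kcal/mol: within the allowance; without the median added the miss is 0.8 kcal/mol; this step is one of the 196 steps counted.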